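In `CC[C:4]1=[CH:1][S:5][C:2](C)(C)[CH:6]=[CH:9]1>>CC/[C:4]([CH:1]=[S:5])=[CH:9]/[CH:6]=[C:2](C)C` the drawing asks for one bond to go, S5-C2, and for none to form. Around the ring, S5-C1 rises to a double bond, C2-C6 rises to a double bond and C9-C4 rises to a double bond, while C6-C9 drops to a single bond and C4-C1 drops to a single bond. The drawn reactant is a six-membered ring holding one sulfur atom, and the product is an open chain.

That is the ethyl member. The other member is `COC(=O)O[C:4]1=[CH:1][S:5][C:2](C)(C)[CH:6]=[CH:9]1`, and it differs in one group: the ethyl group on C4 gives way to a methoxycarbonyloxy group, attached through oxygen. The ring and the two methyl groups on C2 stay as drawn.

Where does the change sit? C4 is neither end of S5-C2, and it is bonded to neither end. Its ring neighbours are C1 and C9. C1 is the neighbour of S5, and C6, joined to C9, is the neighbour of C2. Yet C4 stands in C4-C1 and in C9-C4, both of them redrawn.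

What has to be known, then? Does a group at that distance touch the barrier at all? If it does, do the two saddle points differ at S5-C2? And does the end of the step differ? Each question needs a number, and each number a stated basis: the setting, unless another is named: electronic energy, ωB97M-V/def2-TZVP//B3LYP-D3(BJ)/def2-SVP, the gas phase; a barrier is measured from the reactant at its lowest located minimum.

Start with the barrier. In the calculation, from the ethyl member to the methoxycarbonyloxy member the barrier in electronic energy above the reactant at its lowest located minimum at ωB97M-V/def2-TZVP//B3LYP-D3(BJ)/def2-SVP in the gas phase goes down by 2.3 kcal/mol, from 32.9 kcal/mol to 30.6 kcal/mol.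

An energy gap describes no structure, and the sceptic's next demand is the saddle point of each member. How much of its change has S5-C2 made there, and what charges do S5 and C2 carry? Charges are IAO charges and bond orders are Wiberg bond orders in the IAO basis, at B3LYP-D3(BJ)/def2-SVP. Set side by side, the two members are about the same in the share of its change in bond order that S5-C2 has made, the charge on S5 and the charge on C2, all at the transition state. And where on the path do the two saddle points stand? The transition state is late in both members.

Next comes the far end of the step: where does the open chain lie relative to the ring in each member? Here the reaction energy in electronic energy between the reactant and the product, each at its lowest located minimum at ωB97M-V/def2-TZVP//B3LYP-D3(BJ)/def2-SVP in the gas phase for the ethyl member, 17.5 kcal/mol, and that for the methoxycarbonyloxy member, 17.5 kcal/mol, are about the same.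

One check remains: does the gap between the members hang on the method used for the energies? Beside the figures above stands a second pair, in which the barrier in electronic energy above the reactant at its lowest located minimum at B3LYP-D3(BJ)/def2-SVP in the gas phase for the ethyl member, 24.5 kcal/mol, is higher than that for the methoxycarbonyloxy member, 22.3 kcal/mol.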